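I start with the drawing, and with what sits on each reacting atom: `c1c2ccc(OCCC[C:1]#[CH:2])cc2oc(=S)c1.c1cc(ccc1C[N:5]=[N+:9]=[N-:8])F>>O(CCC[c:1]1[cH:2][n:8][n:9][n:5]1Cc1ccc(F)cc1)c1ccc2c(oc(=S)cc2)c1`. C1 and C2 are the alkyne carbons, triply bonded in the substrate. C1 bears a three-carbon chain. That chain ends in an ether oxygen on a fused ring system with a sulfur on it. C2 bears only hydrogen. In the azide, N5 bears the methylene of the fluorobenzyl group. N9 is the central nitrogen, with the formal positive charge. N8 is the terminal nitrogen, with the formal negative charge.

What has to change? C2-N8 forms. C1-N5 forms. The product has a five-membered ring. The drawing shows a cycloaddition of an azide to a terminal alkyne that gives the 1,5-triazole.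

Before any numbers, I take the forecast. The forecaster saw the drawings, the bonds that change, the method and what was asked, and no number. The forecaster reasoned that the tether would keep the fused rings from influencing the alkyne. It reasoned that the methylene group would insulate the fluorobenzyl ring from the azide. The forecaster expected a barrier like that of a simple alkyl azide with a simple alkyl alkyne. It thought that bending both partners would be the main cost. The forecaster assumed that some noncovalent attraction between the partners would also be lost. The forecaster expected C2-N8 to be the shorter bond at the transition state, because the terminal nitrogen should carry the larger orbital coefficient. It reasoned that C1-N5 would be longer because it would join two substituted atoms. A neural network potential named OrbMol v2 yielded the coordinates and energies. The potential aims to copy ωB97M-V/def2-TZVPD. Energies and geometries both include a correction from a small network taught on like steps at the potential's target DFT level.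

Now I turn to the calculation, and to the geometry. The computed structure has C2-N8 measuring 2.08 Å and C1-N5 at 2.19 Å in the transition structure. The forecast of 2.00 Å for C2-N8 was 0.08 Å too short. The guess of 2.27 Å for C1-N5 lay 0.08 Å too long.

How far has each bond changed? GFN2-xTB gave both the charges and the Wiberg bond orders. I take the forming bonds and write down a bond order of 0.30 for C2-N8 at the transition state and a bond order of 0.22 for C1-N5. The alkyne carbons show a bond order of 2.58 for C2-C1. Inside the azide I note a bond order of 1.47 for N5-N9 and a bond order of 2.04 for N9-N8.

Which partner gives electrons? The substrate has given up electron density at the transition state, and the fluorobenzyl azide has taken up electron density at the saddle point.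

How high is the step? I need energies now. The measure is gas-phase electronic energy, from the complex of both partners. The step costs a barrier of 23.4 kcal/mol. The blind guess of 23.0 kcal/mol for the barrier turned out 0.4 kcal/mol too low. The barrier counts from one arrangement and conformer of the partners, and a lower one may exist.

Where does the step end? I look at the ring in the product and find C2-N8 measuring 1.36 Å at the end of the path and C1-N5 at 1.35 Å at the end of the path. I close the step with an energy change of -69.2 kcal/mol between the path's two minima.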